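Bonds to make in `Br[C:3]#[N+:9][O-:8].CN(C)C(=O)[C:5](C)=[CH2:6]>>CN(C)C(=O)[C@@:5]1(C)[O:8][N:9]=[C:3](Br)[CH2:6]1`: C3-C6 and O8-C5. No bond is drawn as breaking outright. C6-C5 drops to a single bond. C3-N9 is drawn triple on the left and double on the right. Bromine stays on C3. C5 carries the methyl group and the dimethylamide group. In the product, O8, N9, C3, C6 and C5 make up a ring of five atoms.

The step drawn here, read from left to right, is a 1,3-dipolar cycloaddition of a nitrile oxide to an alkene.

Now I need the saddle point between the two sides. There the reacting atoms form a ring of five atoms. That structure and the minima on both sides were optimised at B3LYP-D3(BJ)/def2-SVP. Every other level is a single point on those geometries. So I have three questions. How high is the barrier at the geometry's own level? How much energy does the step release? How far do those two numbers differ from level to level?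

Unless the sentence names something else, read every energy as electronic energy at B3LYP-D3(BJ)/def2-SVP in the gas phase and every barrier as measured from the separated molecules. For the geometry's own level, the calculation gives a barrier that comes to 5.2 kcal/mol above the separated molecules, in electronic energy at B3LYP-D3(BJ)/def2-SVP in the gas phase. Across the whole step I note a reaction energy that comes to -53.2 kcal/mol between the separate, relaxed molecules of the two sides, in electronic energy at B3LYP-D3(BJ)/def2-SVP in the gas phase.

I take the other levels one at a time, and I begin with B3LYP/def2-SVP. Here I find a barrier that comes to 12.3 kcal/mol above the separated molecules, in electronic energy at B3LYP/def2-SVP//B3LYP-D3(BJ)/def2-SVP in the gas phase. Beside it stands a reaction energy that comes to -46.5 kcal/mol between the separate, relaxed molecules of the two sides, in electronic energy at B3LYP/def2-SVP//B3LYP-D3(BJ)/def2-SVP in the gas phase. From B3LYP-D3(BJ)/def2-SVP to B3LYP/def2-SVP//B3LYP-D3(BJ)/def2-SVP the barrier, counted from the separated molecules, rises by 7.1 kcal/mol; both barriers are in electronic energy in the gas phase.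

I change the basis set now, and B3LYP/6-31G(d) is next. This level's calculation yields a barrier that comes to 10.6 kcal/mol above the separated molecules, in electronic energy at B3LYP/6-31G(d)//B3LYP-D3(BJ)/def2-SVP in the gas phase. For the whole step I write down a reaction energy that comes to -51.6 kcal/mol between the separate, relaxed molecules of the two sides, in electronic energy at B3LYP/6-31G(d)//B3LYP-D3(BJ)/def2-SVP in the gas phase. From B3LYP-D3(BJ)/def2-SVP to B3LYP/6-31G(d)//B3LYP-D3(BJ)/def2-SVP the barrier, counted from the separated molecules, rises by 5.4 kcal/mol; both barriers are in electronic energy in the gas phase.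

On to B3LYP-D3(BJ)/def2-TZVP. I get a barrier that comes to 7.8 kcal/mol above the separated molecules, in electronic energy at B3LYP-D3(BJ)/def2-TZVP//B3LYP-D3(BJ)/def2-SVP in the gas phase. The step as a whole has a reaction energy that comes to -48.8 kcal/mol between the separate, relaxed molecules of the two sides, in electronic energy at B3LYP-D3(BJ)/def2-TZVP//B3LYP-D3(BJ)/def2-SVP in the gas phase. From B3LYP-D3(BJ)/def2-SVP to B3LYP-D3(BJ)/def2-TZVP//B3LYP-D3(BJ)/def2-SVP the barrier, counted from the separated molecules, rises by 2.6 kcal/mol; both barriers are in electronic energy in the gas phase.

Then a different functional, M06-2X/def2-TZVP. The computed saddle point now carries a barrier that comes to 12.7 kcal/mol above the separated molecules, in electronic energy at M06-2X/def2-TZVP//B3LYP-D3(BJ)/def2-SVP in the gas phase. With it goes a reaction energy that comes to -55.4 kcal/mol between the separate, relaxed molecules of the two sides, in electronic energy at M06-2X/def2-TZVP//B3LYP-D3(BJ)/def2-SVP in the gas phase. From B3LYP-D3(BJ)/def2-SVP to M06-2X/def2-TZVP//B3LYP-D3(BJ)/def2-SVP the barrier, counted from the separated molecules, rises by 7.5 kcal/mol; both barriers are in electronic energy in the gas phase.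

One level remains, ωB97X-D/def2-TZVP. I record a barrier that comes to 12.7 kcal/mol above the separated molecules, in electronic energy at ωB97X-D/def2-TZVP//B3LYP-D3(BJ)/def2-SVP in the gas phase. Next to it I put a reaction energy that comes to -54.3 kcal/mol between the separate, relaxed molecules of the two sides, in electronic energy at ωB97X-D/def2-TZVP//B3LYP-D3(BJ)/def2-SVP in the gas phase. From B3LYP-D3(BJ)/def2-SVP to ωB97X-D/def2-TZVP//B3LYP-D3(BJ)/def2-SVP the barrier, counted from the separated molecules, rises by 7.5 kcal/mol; both barriers are in electronic energy in the gas phase.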